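In `CO[c:2]1o[cH:4][cH:5][cH:6]1.Clc1ccc(C[CH:8]=[O:1])cc1>>CO[C@@:2]12O[C@@H:4]([CH:5]=[CH:6]1)[C@H:8](Cc1ccc(Cl)cc1)[O:1]2` two bonds have to form, C4-C8 and C2-O1. No bond is lost outright: C8-O1 drops to a single bond, as do C4-C5 and C6-C2, and C5-C6 rises to a double bond. What do the labels stand for? C2 and C4 are the two ring carbons beside the ring oxygen, and C2 carries the methoxy group. C8 is the aldehyde carbon and O1 is its oxygen. In the product, C2 holds the methoxy group, the ring oxygen and O1 at once, and C4 is tied to C8. The step drawn here, read from left to right, is a hetero-Diels-Alder reaction of a diene with a heterodienophile.

What has to be known before any energy can mean anything? First, the level at which the geometry was found. The saddle point and the minima on both sides were optimised at B3LYP-D3(BJ)/def2-SVP, and every other level named below is a single point on those geometries. At the saddle point the reacting atoms form a ring of six atoms, and the transition state is exo. Two questions stay open. How high is this saddle point at the level that located it? And what does each other level give for the same structures, and how far does each stand from that first value?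

Here the level is B3LYP-D3(BJ)/def2-SVP in the gas phase, energies are told in electronic energy and a barrier is measured from the separated molecules, save where something else is named. The step faces a barrier that comes to 10.5 kcal/mol above the separated molecules, in electronic energy at B3LYP-D3(BJ)/def2-SVP in the gas phase.

What does a second basis set give on these geometries? That single point returns a barrier that comes to 8.8 kcal/mol above the separated molecules, in electronic energy at B3LYP-D3(BJ)/6-31G(d)//B3LYP-D3(BJ)/def2-SVP in the gas phase. Now a second functional, with the basis set of the optimisation: what does that give? The calculation arrives at a barrier that comes to 12.1 kcal/mol above the separated molecules, in electronic energy at ωB97X-D/def2-SVP//B3LYP-D3(BJ)/def2-SVP in the gas phase. Two further single points remain, each with another basis set. One of them yields a barrier that comes to 15.9 kcal/mol above the separated molecules, in electronic energy at ωB97X-D/def2-TZVP//B3LYP-D3(BJ)/def2-SVP in the gas phase. The other yields a barrier that comes to 13.2 kcal/mol above the separated molecules, in electronic energy at ωB97X-D/6-311+G(d,p)//B3LYP-D3(BJ)/def2-SVP in the gas phase.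

What of the two ends of the step, the separated molecules and the product? The optimising level assigns a -3.4 kcal/mol reaction energy between the separate, relaxed molecules of the two sides, in electronic energy at B3LYP-D3(BJ)/def2-SVP in the gas phase. Beside it stands a -6.0 kcal/mol reaction energy between the separate, relaxed molecules of the two sides, in electronic energy at B3LYP-D3(BJ)/6-31G(d)//B3LYP-D3(BJ)/def2-SVP in the gas phase. Then comes a -7.7 kcal/mol reaction energy between the separate, relaxed molecules of the two sides, in electronic energy at ωB97X-D/def2-SVP//B3LYP-D3(BJ)/def2-SVP in the gas phase. Next in the same order is a -3.7 kcal/mol reaction energy between the separate, relaxed molecules of the two sides, in electronic energy at ωB97X-D/def2-TZVP//B3LYP-D3(BJ)/def2-SVP in the gas phase. The series closes with a -5.7 kcal/mol reaction energy between the separate, relaxed molecules of the two sides, in electronic energy at ωB97X-D/6-311+G(d,p)//B3LYP-D3(BJ)/def2-SVP in the gas phase.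

How far, then, does each single-point barrier stand from the value of the optimising level? Taking the levels in the same order, with B3LYP-D3(BJ)/def2-SVP as the reference, B3LYP-D3(BJ)/6-31G(d)//B3LYP-D3(BJ)/def2-SVP gives a barrier, counted from the separated molecules, that is 1.7 kcal/mol lower, in electronic energy in the gas phase. Next, with B3LYP-D3(BJ)/def2-SVP as the reference, ωB97X-D/def2-SVP//B3LYP-D3(BJ)/def2-SVP gives a barrier, counted from the separated molecules, that is 1.6 kcal/mol higher, in electronic energy in the gas phase. Then, with B3LYP-D3(BJ)/def2-SVP as the reference, ωB97X-D/def2-TZVP//B3LYP-D3(BJ)/def2-SVP gives a barrier, counted from the separated molecules, that is 5.4 kcal/mol higher, in electronic energy in the gas phase. Finally, with B3LYP-D3(BJ)/def2-SVP as the reference, ωB97X-D/6-311+G(d,p)//B3LYP-D3(BJ)/def2-SVP gives a barrier, counted from the separated molecules, that is 2.7 kcal/mol higher, in electronic energy in the gas phase.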